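Let me begin with what the forecaster could see, and what it could not. It had the drawn structures, the list of bonds that change and the questions asked, and it had none of the computed numbers. You get the same view now: `C(C=C)n1c2ncccc2c(c(c1=O)[C@@](OCC(F)(F)F)([O-:2])[NH2+:4]CCC)NC(=O)CCl.c1ccc[nH:7][c:3]1=[O:1]>>O([C@@]([NH:4]CCC)([OH:2])c1c(NC(=O)CCl)c2cccnc2n(c1=O)CC=C)CC(F)(F)F.c1c[n:7][c:3](cc1)[OH:1]`.

Read it with me. In the substrate, one carbon carries the trifluoroethoxy group, O2 with a formal negative charge, and N4 with a formal positive charge. N4 also bears H4 and a propyl chain. In the pyridone, N7 bears H7, and C3 carries O1 as a drawn double bond. What changes? O2-H7 and H4-O1 form, while N4-H4 and N7-H7 break, and O1-C3 becomes single as drawn. In the products both formal charges are gone.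

The drawing shows a proton relay through 2-pyridone which converts a zwitterionic tetrahedral adduct into the neutral one.

What would you say from the structures alone? The forecaster reasoned that charges on atoms bonded to the same carbon would be badly stabilised here. It expected O2 to be a very strong base and the ammonium nitrogen to be a strong acid. It thought the pyridone should span both sites with its acidic and basic ends. Losing the charges should make the step strongly downhill, and the forecaster concluded that this should keep the barrier down. Some barrier should survive, since the relay would briefly disturb the pyridone.

And the two protons? The forecaster reasoned that O2 would pull hardest, and it expected H7 to lie nearer O2 than N7 at the transition state. It expected O1 to take H4 less eagerly, since N4 should still hold that proton and O1 should be the weaker base at that point. The H4-O1 distance should therefore stay the longer of the two forming contacts.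

Now for the calculation. Energies and structures were computed with OrbMol v2 (a neural network potential). Throughout, barriers count from the minimum at the start of the path, as gas-phase free energy (298 K, 1 atm, low modes treated after Grimme), unless noted; in that minimum the molecules lie together as one complex.

How high is the climb? The calculation shows a barrier of 1.3 kcal/mol. The blind guess of 3.0 kcal/mol for the barrier came out 1.7 kcal/mol too high. The path was followed from a single starting conformer.

Next, look at the bonds that break. In the reactants, the computed structure has an N4-H4 distance of 1.04 Å at the start of the path and N7-H7 at 1.05 Å at the path's start. At the transition state, you read N4-H4 at 1.10 Å at the saddle and N7-H7 at 1.35 Å at the transition state.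

How far has each bond changed? Bond orders are Wiberg values, computed with GFN2-xTB. The two breaking bonds show an N4-H4 bond order of 0.69 in the transition state and an N7-H7 bond order of 0.36. The two forming bonds show an O2-H7 bond order of 0.50 and an H4-O1 bond order of 0.20. Beside them stands an O1-C3 bond order of 1.36.

What lengths do the new bonds reach? For scale, the products have an O2-H7 distance of 0.99 Å at the path's end and H4-O1 at 1.00 Å at the path's product end.

Now return to the saddle point, and take the oxygen that receives H7. The optimised structure has O2-H7 at 1.15 Å at the saddle point. The guess of 1.15 Å for O2-H7 was right to the printed digit.

On the other side of the pyridone, the same structure has an H4-O1 distance of 1.48 Å in the transition state. The forecast of 1.40 Å for H4-O1 proved 0.08 Å too short. The potential stands in for ωB97M-V with def2-TZVPD. A fit to DFT on related steps lowered the energy of the saddle point by three tenths of a kcal/mol.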